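Two groups sit right on the reacting atoms in `CC(=O)Oc1cccc([C:2]#[N+:3][S-:5])c1.Br[C:7]#[CH:4]>>CC(=O)Oc1cccc(-[c:2]2[n:3][s:5][c:7](Br)[cH:4]2)c1`: an aryl ring on C2 and a bromine on C7. C2 is the carbon of a nitrile sulfide, drawn with a triple bond to N3, with a formal plus charge on N3 and a formal minus charge on S5. The aryl ring also carries an acetate ester, bound through oxygen, meta to the ring carbon that holds C2. The ester is drawn the same on both sides of the arrow. The second partner, `[CH:4]#[C:7]Br`, is bromoacetylene, an alkyne with the bromine on C7 and the lone hydrogen on C4.

I read the chain C2, N3, S5 as three atoms with two ends, C2 and S5, and the alkyne as the two-carbon unit that bridges those ends. The product `CC(=O)Oc1cccc(-[c:2]2[cH:4][c:7](Br)[s:5][n:3]2)c1` shows how the bridge is laid: C2-C4 forms and S5-C7 forms, in the same step. The carbon with the aryl ring ends up bonded to the hydrogen-bearing alkyne carbon, and sulfur ends up bonded to the bromine-bearing one. That closes a five-membered ring, an isothiazole, with sulfur and nitrogen as neighbours. Going round the ring as drawn, the atoms run C2, N3, S5, C7, C4, and back to C2. The bromine therefore stands next to sulfur, the aryl ring next to nitrogen, and the lone ring hydrogen between the two carbons that bear those groups. Every atom of both partners is still there in the product, and the formal charges of the nitrile sulfide are gone. How high is the pass on the way to this ring?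

Energies are electronic, at B3LYP-D3(BJ)/def2-SVP; the barrier is counted from the complex of the two partners; each number in a solvent rests on single points at the gas-phase geometries and is set against the gas phase; 0.5 kcal/mol or less counts as about the same. The calculation arrives at a barrier of 15.8 kcal/mol in the gas phase. The hydrogen on C4 and the bromine on C7 stay bonded to those carbons through the step. Acetonitrile raises the barrier by 1.1 kcal/mol in the conductor-like model and raises it by 0.7 kcal/mol in SMD. Toluene raises the barrier by 0.5 kcal/mol in the conductor-like model and raises it by 0.3 kcal/mol in SMD: both count as about the same as in the gas phase. Of the two solvents in the conductor-like model, acetonitrile gives the higher barrier, by 0.6 kcal/mol. By charge is meant the IAO charge. The labelled atoms as drawn are C2, the nitrile sulfide carbon that holds the aryl ring, then N3 and S5 of the same chain, and C4 and C7 of the alkyne; at them C2-C4 and S5-C7 form, while C2-N3 and C4-C7, both drawn triple in the reactants, become ring bonds. Signs aside, the labelled atoms bear about as much charge at the transition state as at the reactant end of the path. In every 100 steps computed alike whose labelled atoms bear about as much charge, signs aside, at the transition state, acetonitrile in the conductor-like model lowers the barrier in 46, raises it in 18 and leaves it about the same in 36: this step belongs to the 18 with the higher barrier; in SMD acetonitrile raises this step's barrier.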